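Start with what the forecaster could see: the drawn structures, the bonds that change, the level, the medium and the question asked. It could see no number from the calculation. You are in the same position now, so look at the reaction as drawn: `CC(O[CH:6]=[O:9])C(N)=O.[H][H]>>CC(O[CH2:6][OH:9])C(N)=O`. Here partner A is `[H][H]`, which bears Ha and Hb, and partner B is `CC(O[CH:6]=[O:9])C(N)=O`, which bears C6 and O9.

What can you read off? C6 carries a double bond to O9 and a single bond to the ester oxygen. C6-Hb and O9-Ha form, Ha-Hb breaks, and C6-O9 drops to a single bond. Nothing else in the molecule is touched.

So what would somebody reason from this alone? The forecaster pictured Hb going to C6 and Ha going to O9 through a four-membered arrangement. The forecaster reasoned that an uncatalysed addition of this kind would be costly because Ha-Hb would be strong and nonpolar and the geometry would force poor overlap. The ester oxygen should donate into the carbonyl and should leave C6 less electrophilic, which would raise the barrier somewhat. The forecaster expected a mildly exothermic step, but one that would do too little to pull the transition state toward the reactant side. At the transition state Ha-Hb should be stretched well past its resting length and should still be unbroken. C6-Hb should remain considerably longer than its final value. The forecaster concluded that the transition state would sit midway along the path and would be central. It attached one figure to the barrier and one to each of these two lengths.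

Now the calculation. For the energies, the level is ωB97M-V/def2-TZVP//B3LYP-D3(BJ)/def2-SVP in the gas phase and the energies are given in electronic energy, unless something else is named; a barrier is counted from the separated molecules. What does it cost to bend the two partners into place? The electronic distortion energy of partner A at B3LYP-D3(BJ)/def2-SVP in the gas phase, 20.4 kcal/mol, is larger than that of partner B, 17.6 kcal/mol. The 20.4 kcal/mol of electronic energy to distort partner A, the 17.6 kcal/mol of electronic energy to distort partner B and the electronic interaction energy of 29.2 kcal/mol between them add up to the barrier of 67.2 kcal/mol in electronic energy above the separated molecules at B3LYP-D3(BJ)/def2-SVP in the gas phase. Which frontier pair sits closer in energy? The gap from the HOMO of partner A to the LUMO of partner B at B3LYP-D3(BJ)/def2-SVP, 11.0 eV, is larger than the gap from the HOMO of partner B to the LUMO of partner A at B3LYP-D3(BJ)/def2-SVP, 9.0 eV. The figure this case is judged on is a 69.6 kcal/mol barrier in electronic energy above the separated molecules at ωB97M-V/def2-TZVP//B3LYP-D3(BJ)/def2-SVP in the gas phase. The blind forecast of 85.0 kcal/mol for the barrier in electronic energy above the separated molecules at ωB97M-V/def2-TZVP//B3LYP-D3(BJ)/def2-SVP in the gas phase lies 15.4 kcal/mol over the calculated value.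

Next, the saddle point itself, where the reacting atoms form a ring of four atoms. The structure has a single imaginary frequency of 2341i cm-1. What moves in that mode? Ha-Hb makes up 48% of the stretching of the three forming and breaking bonds in the imaginary mode, and O9-Ha makes up 42% of the stretching of the three forming and breaking bonds in the imaginary mode. C6-Hb makes up 10% of the stretching of the three forming and breaking bonds in the imaginary mode.

Begin the geometry with the bond that breaks. The path opens with Ha-Hb measuring 0.76 Å at the reactant end of the path, and the saddle point has Ha-Hb measuring 1.05 Å at the transition state. The forecast of 1.10 Å for Ha-Hb is 0.05 Å longer than the calculated value and counts as a hit.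

Turn to the new bond on carbon. You find C6-Hb measuring 1.11 Å at the product end of the path and C6-Hb measuring 1.57 Å at the transition state. The forecast of 1.45 Å for C6-Hb is 0.12 Å shorter than the calculated value. The new bond on oxygen comes with O9-Ha measuring 0.97 Å at the product end of the path and O9-Ha measuring 1.28 Å at the transition state.

How far has each bond come? Here the bond orders are of Wiberg's kind, in the IAO basis, at B3LYP-D3(BJ)/def2-SVP. The old double bond stands at a bond order of 1.14 for C6-O9 at the transition state. C6-Hb has covered 39% of the way to its product bond order, and O9-Ha has covered 35% of the way to its product bond order. Ha-Hb has covered 69% of the way to its product bond order. On average the three forming and breaking bonds stand at 48% of their change in bond order. The blind forecast that the transition state would be central holds: the transition state is central.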